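We write the step on the board and look at what sits around the reacting atoms: `[CH:1]#[N+:6][NH-:7].C[C:2](C)=[CH:4]C1CCC1>>C[C:2]1(C)[CH:1]=[N:6][NH:7][C@@H:4]1C1CCC1`. C2 carries two methyl groups. C4 carries one hydrogen and a cyclobutyl ring. On the other partner C1 and N7 each carry one hydrogen, and N6 sits between them with a positive formal charge, while N7 has a negative one. As drawn, from left to right, this step is a 1,3-dipolar cycloaddition of a nitrile imine to an alkene. C1-C2 forms and N7-C4 forms, while C2-C4 drops to a single bond and C1-N6 drops from a triple to a double bond. The product is drawn with a ring of five atoms, with the two methyl groups on C2 and the cyclobutyl ring on C4.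

How high is the climb to get there? The forecaster reasoned that a dipole with no substituents should be very reactive. It reasoned that the alkyl groups should help by raising the occupied pi orbital of the alkene. The forecaster argued that putting C1 on the gem-dimethyl carbon C2 would work against this, and that the nitrogen would be the more natural partner there. The barrier was expected to sit above that of a simple terminal alkene. The forecaster reasoned that swapping two pi bonds for two strong sigma bonds should make the step strongly exothermic. It expected the substitution at C2 and C4 to take some of that back.

To put energies on the board we agree on terms: here the level is ωB97M-V/def2-TZVP//B3LYP-D3(BJ)/def2-SVP in the gas phase, energies are told in electronic energy and a barrier is measured from the separated molecules, save where something else is named. Now the height of the saddle point. The calculation gives a 10.3 kcal/mol barrier at ωB97M-V/def2-TZVP//B3LYP-D3(BJ)/def2-SVP in the gas phase, in electronic energy, above the separated molecules. The blind forecast of 14.5 kcal/mol for the barrier in electronic energy above the separated molecules at ωB97M-V/def2-TZVP//B3LYP-D3(BJ)/def2-SVP in the gas phase turned out 4.2 kcal/mol too high.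

We now move the zero, and the same saddle point stands at a 15.4 kcal/mol barrier at ωB97M-V/def2-TZVP//B3LYP-D3(BJ)/def2-SVP in the gas phase, in electronic energy, above the complex of the two partners. How far apart do the two zeros lie? Counted from the complex of the two partners the barrier in electronic energy at B3LYP-D3(BJ)/def2-SVP in the gas phase is 6.9 kcal/mol higher than counted from the separated molecules. The depth of the complex is no sharp number here: in a double-zeta basis close partners borrow each other's basis functions, and that lowers both the complex and the transition state by a few kcal/mol against the separated molecules.

Next we keep the structures and change the method. One set of structures, the saddle point and the minima on both sides as optimised at B3LYP-D3(BJ)/def2-SVP, gives a barrier in electronic energy above the separated molecules in the gas phase of 6.9 kcal/mol at B3LYP-D3(BJ)/def2-SVP, 9.0 kcal/mol at M06-2X/6-311+G(d,p), 8.4 kcal/mol at M06-2X/6-31G(d), 8.9 kcal/mol at PBE0-D3(BJ)/def2-TZVP and 10.3 kcal/mol at ωB97M-V/def2-TZVP. We take the shifts one at a time. Set against B3LYP-D3(BJ)/def2-SVP, M06-2X/6-311+G(d,p)//B3LYP-D3(BJ)/def2-SVP raises the barrier, counted from the separated molecules, by 2.1 kcal/mol; both barriers are in electronic energy in the gas phase. Then set against B3LYP-D3(BJ)/def2-SVP, M06-2X/6-31G(d)//B3LYP-D3(BJ)/def2-SVP raises the barrier, counted from the separated molecules, by 1.5 kcal/mol; both barriers are in electronic energy in the gas phase. Then set against B3LYP-D3(BJ)/def2-SVP, PBE0-D3(BJ)/def2-TZVP//B3LYP-D3(BJ)/def2-SVP raises the barrier, counted from the separated molecules, by 2.0 kcal/mol; both barriers are in electronic energy in the gas phase.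

Last comes the surrounding medium, with two continuum models for each of two solvents. The barrier, counted from the separated molecules, rises by 2.9 kcal/mol on the way from the gas phase into a conductor-like polarizable continuum model of acetonitrile, at B3LYP-D3(BJ)/def2-SVP, in electronic energy. With the second model, the barrier, counted from the separated molecules, rises by 2.1 kcal/mol on the way from the gas phase into the SMD (solvation model based on density) continuum model of acetonitrile, at B3LYP-D3(BJ)/def2-SVP, in electronic energy. We turn to the other solvent. The barrier, counted from the separated molecules, rises by 1.6 kcal/mol on the way from the gas phase into a conductor-like polarizable continuum model of toluene, at B3LYP-D3(BJ)/def2-SVP, in electronic energy. With its second model, the barrier, counted from the separated molecules, moves by 1.0 kcal/mol on the way from the gas phase into the SMD (solvation model based on density) continuum model of toluene, at B3LYP-D3(BJ)/def2-SVP, in electronic energy: the two values count as about the same.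

Now we follow the step to where it leads. We find a reaction energy of -68.0 kcal/mol at ωB97M-V/def2-TZVP//B3LYP-D3(BJ)/def2-SVP in the gas phase, in electronic energy, between the separate, relaxed molecules of the two sides. The blind forecast of -48.0 kcal/mol for the reaction energy in electronic energy between the separate, relaxed molecules of the two sides at ωB97M-V/def2-TZVP//B3LYP-D3(BJ)/def2-SVP in the gas phase turned out 20.0 kcal/mol too high. The path closes on a reaction energy of -62.9 kcal/mol at ωB97M-V/def2-TZVP//B3LYP-D3(BJ)/def2-SVP in the gas phase, in electronic energy, between the minima at the two ends of the path. We also write down a reaction energy of -54.7 kcal/mol at B3LYP-D3(BJ)/def2-SVP in the gas phase, in electronic energy, between the minima at the two ends of the path.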